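This case starts from what the drawing itself offers: `[N-:4]=[N+:8]=[O:7].Fc1ccc([C:3]#[CH:2])cc1>>Fc1ccc(-[c:3]2[o:7][n:8][n:4][cH:2]2)cc1`. In the alkyne, C3 carries a benzene ring with a fluorine atom opposite the point of attachment, and C2 carries a hydrogen atom alone, so the two carbon ends of C3-C2 bear different groups. In the partner `[N-:4]=[N+:8]=[O:7]`, the chain of three atoms runs N4, N8, O7: N8 stands in the middle with a formal positive charge, N4 stands at one end with a formal negative charge, and O7 stands at the other end with no formal charge. Both N8-N4 and O7-N8 are drawn as double bonds. Neither end of this chain bears any further group.

The step drawn here, read from left to right, is a 1,3-dipolar cycloaddition of nitrous oxide to an alkyne.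

The drawing fixes which atoms meet: O7-C3 forms at the carbon that bears the benzene ring, and N4-C2 forms at the carbon that bears hydrogen. Two bonds form, and they join the ends of the chain to the ends of the alkyne. The drawn product `Fc1ccc(-[c:3]2[cH:2][n:4][n:8][o:7]2)cc1` has a ring of five members. In that ring C3 keeps the fluorinated benzene ring, C2 keeps its hydrogen atom, and N8 stands between O7 and N4. What the drawing leaves open is the course of the path: its height, the place of its transition state, and the sequence of the two new bonds.

The level is B3LYP-D3(BJ)/def2-SVP in the gas phase, the energies are given in electronic energy and a barrier is counted from the complex of the two partners, unless something else is named. The bond orders are of Wiberg's kind, in the IAO basis and the charges are IAO charges.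

The atoms to look at on the path are O7 with C3 and N4 with C2. 2% of the way along the stretch of the path in which the bonds change, the electronic energy at B3LYP-D3(BJ)/def2-SVP in the gas phase lies 17.5 kcal/mol above the complex of the two partners; O7-C3 measures 2.47 Å (bond order 0.06), N4-C2 measures 2.35 Å (0.08).

Where does the transition state lie? The transition state lies at 31% of the stretch of the path in which the bonds change. Judged by how far the bond changes have come at the transition state, 26% on average (under 40% early, over 60% late), the transition state is early; the per cent of the stretch says where it lies on the way, which is another measure.

How high is the barrier? The computed path has a barrier of 27.1 kcal/mol above the complex of the two partners, in electronic energy at B3LYP-D3(BJ)/def2-SVP in the gas phase. Beside it stands a barrier of 31.5 kcal/mol above the complex of the two partners, in electronic energy at ωB97M-V/def2-TZVP//B3LYP-D3(BJ)/def2-SVP in the gas phase. The path runs in one stage.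

Do O7-C3 and N4-C2 change together or one after the other? Along the path N4-C2 changes before O7-C3. N4-C2 is half changed at 44% of the stretch of the path in which the bonds change, and O7-C3 is half changed at 61% of that stretch.

The same pairs, O7 with C3 and N4 with C2, are the ones to read at the next point. 50% of the way along the stretch of the path in which the bonds change, the electronic energy at B3LYP-D3(BJ)/def2-SVP in the gas phase lies 19.6 kcal/mol above the complex of the two partners; O7-C3 measures 2.05 Å (bond order 0.46), N4-C2 measures 1.74 Å (0.74).

The point at 50% of that stretch is not the path's end: its energy stands 61.6 kcal/mol above the minimum at the product end of the path. The calculation gives a -42.0 kcal/mol reaction energy between the minima at the two ends of the path, in electronic energy at B3LYP-D3(BJ)/def2-SVP in the gas phase.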